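`C[C:10](=[O:7])[CH:5]=[C:8]=[O:4].CCO[C:9]#[CH:2]`

Two bonds to make, O7-C9 and C8-C2, and nothing to break outright, in this reaction: `C[C:10](=[O:7])[CH:5]=[C:8]=[O:4].CCO[C:9]#[CH:2]>>CCO[c:9]1[o:7][c:10](C)[cH:5][c:8](=[O:4])[cH:2]1`. As drawn, from left to right, this step is a [4+2] cycloaddition of an alpha-oxoketene with an alkyne to a 4H-pyran-4-one.

Notes to self, partner by partner. In `C[C:10](=[O:7])[CH:5]=[C:8]=[O:4]`, C10 carries a methyl group and the ketone oxygen O7, and a single bond joins it to C5. C5 bears one hydrogen and is doubly bonded to C8, and C8 is doubly bonded to O4. The reacting stretch of this molecule is the four-atom chain O7, C10, C5, C8, with the ketone oxygen at one end and the ketene carbon at the other. In `[CH:2]#[C:9]OCC`, a triple bond joins C9 and C2. C9 carries the ethoxy group through its oxygen and C2 carries one hydrogen. The ethoxy group itself has no bond on the list of changes.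

The pairing as drawn: O7 goes to C9, the alkyne carbon with the ethoxy group, and C8 goes to C2, the alkyne carbon with the hydrogen. The bonds inside each partner then shift. O7-C10 drops to a single bond, C10-C5 rises to a double bond, and C5-C8 drops to a single bond. C9-C2 goes from a triple bond to a double bond.

New in the product is a six-membered ring, with O7 as its one ring oxygen. C9 now bears O7 and the ethoxy group, C2 is bonded to C8 and keeps its hydrogen, and C8 holds O4 as the ring ketone.

Barriers from the separated molecules, in electronic energy, in the gas phase, on geometries optimised at B3LYP-D3(BJ)/def2-SVP. 2.4 kcal/mol at B3LYP-D3(BJ)/def2-SVP, 9.3 kcal/mol at ωB97M-V/def2-TZVP: this step's barrier moves by +6.9 kcal/mol between the two. Over 47 steps of the class, computed alike, that change has a median of +7.3 kcal/mol; its middle eight tenths run from +6.1 kcal/mol to +8.3 kcal/mol: this step lies inside that span. For a next step of this class computed alike: add the class's median to the barrier at B3LYP-D3(BJ)/def2-SVP and allow for 1.2 kcal/mol: so near the sum came to the barrier at ωB97M-V/def2-TZVP in eight of ten or more of these steps. On this step itself 2.4 kcal/mol with the median added gives 9.7 kcal/mol, 0.4 kcal/mol from the 9.3 kcal/mol at ωB97M-V/def2-TZVP: within that allowance.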